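`C[CH:1](C)[C:3](C)(C)[N+:7](C)(C)[O-:9]`

Which bonds does this step make and break, and between which named atoms, reading the two sides as drawn? Two methyl groups sit on each of C1, C3 and N7 in the reaction as drawn, `C[CH:1](C)[C:3](C)(C)[N+:7](C)(C)[O-:9]>>C[C:1](C)=[C:3](C)C.C[N:7](C)[OH:9]`. As drawn, from left to right, this step is a Cope elimination.

The reactant `C[CH:1](C)[C:3](C)(C)[N+:7](C)(C)[O-:9]` is one neutral molecule, an amine oxide: N7 carries a formal positive charge, O9 carries a formal negative charge, and N7 is bonded to C3. C1 is the neighbour of C3 and bears one hydrogen, H1, while C3 bears none. Two molecules stand on the product side. One is the alkene `C[C:1](C)=[C:3](C)C`, with six carbons. The other is the hydroxylamine `C[N:7](C)[OH:9]`, in which N7 is neutral and O9 bears the former H1. One bond is new, H1-O9. Two bonds are gone: H1-C1 breaks and C3-N7 breaks. H1 passes from C1 to O9, and N7 leaves C3 with O9 still bonded to it. C1-C3 rises to a double bond. Neither product carries a formal charge.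

The two levels differ in how the energy is computed, not in the structures: the geometries are those of B3LYP-D3(BJ)/def2-SVP; a reaction energy is the difference between the separate, relaxed molecules of the two sides; electronic energies in the gas phase are used throughout. At B3LYP-D3(BJ)/def2-SVP this step's reaction energy is -1.5 kcal/mol; at B3LYP-D3(BJ)/def2-TZVP it is -5.2 kcal/mol; the shift is -3.7 kcal/mol. Among the 61 steps counted for this class, the median shift is -3.0 kcal/mol and eight of ten fall between -4.3 kcal/mol and -2.0 kcal/mol; this step is among those counted and lies inside that span. Given a further step of the class, the class's rule gives that step's reaction energy at B3LYP-D3(BJ)/def2-TZVP as the one at B3LYP-D3(BJ)/def2-SVP less 3.0 kcal/mol; 1.3 kcal/mol is the margin, that span's farthest reach from its median; such a margin covers the move from one level to the other and says nothing of the error left at the second. This step by the rule: -1.5 kcal/mol less 3.0 kcal/mol comes to -4.5 kcal/mol, where B3LYP-D3(BJ)/def2-TZVP gives -5.2 kcal/mol, a gap of 0.7 kcal/mol, inside the margin.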